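The forecaster saw no number of the calculation. It saw the structures, the bonds that change, the level of theory and the medium. The reaction in front of it was `C[C:5]([C:6](=O)O)=[CH2:3].CC[C:7]#[N:2]>>C[C:5]#[CH:3].CC/[C:7](=[N:2]/[H])[C:6](=O)O`. Partner A is `[CH2:3]=[C:5](C)[C:6](=O)O`, which bears C3, C5, C6 and H3, and partner B is `CC[C:7]#[N:2]`, which bears N2 and C7.

What must happen can be read off the drawing. In partner A, C5 carries a methyl group and the carboxyl carbon C6, and C3 at the other end of the double bond carries H3. In partner B, C7 carries an ethyl group and is triply bonded to N2. Two bonds form, C7-C6 and N2-H3, and two break, C6-C5 and C3-H3. In the drawn products C5 and C3 share a triple bond, and C7 and N2 share a double bond. The six atoms H3, C3, C5, C6, C7 and N2 make up the ring of the transition state.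

How high should this step stand? The forecaster reasoned that a carbon-carbon single bond and a strong vinylic carbon-hydrogen bond would both have to be paid for. It judged the new triple bond and the new carbon-nitrogen double bond to be poor compensation. It thought that a carboxyl carbon would bridge two centres with difficulty, and that it would be harder to pass through a ring than a hydrogen. The forecaster concluded that the step would be a costly one and named a figure for its barrier.

What should the transition state look like? The forecaster reasoned that making a triple bond between C5 and C3 while consuming the triple bond between C7 and N2 would leave the step strongly uphill. From that it expected a late transition state. It expected C3-H3 to be much stretched at that point and C7-C6 to be fairly advanced, though a bond between two carbons would stay long there.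

How high is the barrier in the calculation? What follows is electronic energy at ωB97M-V/def2-TZVP on geometries from B3LYP-D3(BJ)/def2-SVP in the gas phase wherever nothing else is named, with each barrier counted from the complex of the two partners. Start with what it costs to bring the two partners into the shape they have at the transition state, and what they gain from each other in that shape. The 87.9 kcal/mol of electronic energy to distort partner A, the 29.7 kcal/mol of electronic energy to distort partner B and the electronic interaction energy of -38.7 kcal/mol between them add up to the barrier of 78.9 kcal/mol in electronic energy above the separated molecules at B3LYP-D3(BJ)/def2-SVP in the gas phase. Between the two ends of the path the calculation places a 34.1 kcal/mol reaction energy in electronic energy between the minima at the two ends of the path at ωB97M-V/def2-TZVP//B3LYP-D3(BJ)/def2-SVP in the gas phase. For the step itself it arrives at a 93.9 kcal/mol barrier in electronic energy above the complex of the two partners at ωB97M-V/def2-TZVP//B3LYP-D3(BJ)/def2-SVP in the gas phase. The blind forecast of 72.0 kcal/mol for the barrier in electronic energy above the complex of the two partners at ωB97M-V/def2-TZVP//B3LYP-D3(BJ)/def2-SVP in the gas phase lies 21.9 kcal/mol under the calculated value.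

What do the bonds of the ring measure at the saddle point? The path shows C7-C6 measuring 1.52 Å at the product end of the path and C7-C6 measuring 1.65 Å at the transition state. The forecast of 2.05 Å for C7-C6 is 0.40 Å longer than the calculated value. Along the same path stand C3-H3 measuring 1.09 Å at the reactant end of the path and C3-H3 measuring 1.42 Å at the transition state. The forecast of 1.45 Å for C3-H3 is 0.03 Å longer than the calculated value and counts as a hit. The other two bonds of the ring stand at N2-H3 measuring 1.14 Å and C6-C5 measuring 1.76 Å.

Which pair of frontier orbitals lies nearer in energy? The gap from the HOMO of partner A to the LUMO of partner B at B3LYP-D3(BJ)/def2-SVP, 8.0 eV, is larger than the gap from the HOMO of partner B to the LUMO of partner A at B3LYP-D3(BJ)/def2-SVP, 7.6 eV.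

By bond order is meant the Wiberg bond order in the IAO basis, by charge the IAO charge, at B3LYP-D3(BJ)/def2-SVP. Where does the charge sit as the atoms move? The travelling carbon shows 0.52 e on C6 at the reactant end of the path and 0.43 e on C6 at the transition state. The travelling hydrogen shows 0.17 e on H3 at the reactant end of the path and 0.22 e on H3 at the transition state. The nitrogen that receives it shows -0.26 e on N2 at the reactant end of the path and -0.28 e on N2 at the transition state.

How far has each bond come at the saddle point? The two multiple bonds show a bond order of 2.21 for C5-C3 and a bond order of 2.07 for C7-N2. C7-C6 stands at 78% of its change in bond order, and N2-H3 stands at 70% of its change in bond order. C3-H3 stands at 69% of its change in bond order, and C6-C5 stands at 40% of its change in bond order. Along the path C7-C6 changes before C6-C5. Across the ring the calculation reports a synchronicity of 0.87 at the transition state. The four forming and breaking bonds have made 64% of their change in bond order on average at the transition state. The blind forecast that the transition state would be late holds: the transition state is late.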